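Start with what sits around the reacting atoms. In `CC(=O)[N-:3][N+:6](C)=[CH2:2]` the positive nitrogen N6 carries a methyl group and stands between the methylene carbon C2 and the negative nitrogen N3, which bears an acetyl group. In `Br[C:9]#[CH:7]` the alkyne carbon C7 has only a hydrogen, and C9 carries the bromine. To reach `CC(=O)[N:3]1[N:6](C)[CH2:2][CH:7]=[C:9]1Br`, C2-C7 forms and N3-C9 forms, and a five-membered ring results. In the drawing, C2-N6 drops to a single bond, and the triple bond between the alkyne carbons is left as a double bond.

From the structures alone, the forecaster reasoned that this kind of dipole is among the reactive ones and that a terminal alkyne is an accessible partner. It reasoned that the acetyl group spreads the negative charge of N3 onto the carbonyl oxygen, so the dipole should be stabilised and the barrier should sit somewhat above that of an unstabilised analogue. For the reaction energy, the forecaster argued that trading pi bonds of alkyne and dipole for two new sigma bonds should release a great deal of energy. The forecaster expected the loss of the acetyl group's stabilisation of the dipole to take a little of that back.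

Now to the energies, and the convention comes with them: the level is ωB97M-V/def2-TZVP//B3LYP-D3(BJ)/def2-SVP in the gas phase and the energies are given in electronic energy, unless something else is named; a barrier is counted from the separated molecules. For the climb to the saddle point the calculation finds a barrier of 13.4 kcal/mol in electronic energy above the separated molecules at ωB97M-V/def2-TZVP//B3LYP-D3(BJ)/def2-SVP in the gas phase. On that height, the blind forecast of 13.0 kcal/mol for the barrier in electronic energy above the separated molecules at ωB97M-V/def2-TZVP//B3LYP-D3(BJ)/def2-SVP in the gas phase came out 0.4 kcal/mol too low, which counts as a hit. The ring product is reached with a reaction energy of -61.5 kcal/mol in electronic energy between the separate, relaxed molecules of the two sides at ωB97M-V/def2-TZVP//B3LYP-D3(BJ)/def2-SVP in the gas phase. The blind forecast of -50.0 kcal/mol for the reaction energy in electronic energy between the separate, relaxed molecules of the two sides at ωB97M-V/def2-TZVP//B3LYP-D3(BJ)/def2-SVP in the gas phase came out 11.5 kcal/mol too high.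

The same saddle point can be quoted with other figures: keeping the structures of the saddle point and of the minima on both sides as B3LYP-D3(BJ)/def2-SVP gave them, the barrier in electronic energy above the separated molecules in the gas phase is 8.1 kcal/mol at B3LYP-D3(BJ)/def2-SVP, 11.3 kcal/mol at M06-2X/6-31G(d), 7.6 kcal/mol at PBE0-D3(BJ)/def2-SVP, 10.1 kcal/mol at PBE0-D3(BJ)/def2-TZVP and 13.4 kcal/mol at ωB97M-V/def2-TZVP. Set against the level of the geometry itself, going from B3LYP-D3(BJ)/def2-SVP to M06-2X/6-31G(d)//B3LYP-D3(BJ)/def2-SVP, in electronic energy in the gas phase, raises the barrier, counted from the separated molecules, by 3.2 kcal/mol. With another functional in the same basis, going from B3LYP-D3(BJ)/def2-SVP to PBE0-D3(BJ)/def2-SVP//B3LYP-D3(BJ)/def2-SVP, in electronic energy in the gas phase, moves the barrier, counted from the separated molecules, by 0.5 kcal/mol, which counts as about the same. Finally, going from B3LYP-D3(BJ)/def2-SVP to PBE0-D3(BJ)/def2-TZVP//B3LYP-D3(BJ)/def2-SVP, in electronic energy in the gas phase, raises the barrier, counted from the separated molecules, by 2.0 kcal/mol.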